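`Fc1ccc([C@@H:2]2[CH:3]=[CH:6][CH2:8][N:9]=[N:5]2)cc1>>Fc1ccc(/[CH:2]=[CH:3]/[CH:6]=[CH2:8])cc1.[N:9]#[N:5]`

`C[C@H:2]1[CH:3]=[CH:6][CH2:8][N:9]=[N:5]1>>C/[CH:2]=[CH:3]/[CH:6]=[CH2:8].[N:9]#[N:5]`

As drawn, from left to right, either reaction is a retro-Diels-Alder loss of dinitrogen from a 3,6-dihydropyridazine to a diene.

One group on one ring carbon separates the two structures: C2 carries a 4-fluorophenyl group in the 4-fluorophenyl member and a methyl group in the methyl member. The rest of each molecule is the same six-membered ring of four carbons and two nitrogens. Going round it, C2 is joined to C3, C3 is double-bonded to C6, C6 is joined to the methylene carbon C8, C8 is joined to N9, N9 is double-bonded to N5, and N5 closes the ring back to C2. In both members, C2-N5 and C8-N9 break, so the two nitrogens leave the ring. No new bond joins atoms that started apart. C2-C3 rises to a double bond, C6-C8 rises to a double bond, C3-C6 drops to a single bond, and N9-N5 rises to a triple bond. The changed group sits directly on C2, one of the two carbons whose bond to nitrogen breaks; C8, the other, bears two hydrogens. Each member gives two products. One is dinitrogen, from N9 and N5. The other is an open chain running C2, C3, C6, C8, with a methylene end at C8, the changed group at C2, and the C2-C3 double bond drawn trans.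

The kind of energy and the level stay the same throughout: electronic energy, at B3LYP-D3(BJ)/def2-SVP; a barrier means, for both members, the height above the reactant at its lowest located minimum; both media use one set of geometries, optimised in the gas phase; gaps of 1.0 kcal/mol or less are left uncalled. The 4-fluorophenyl member comes to a barrier of 6.0 kcal/mol in the gas phase, the methyl member to one of 8.4 kcal/mol; the gap is 2.4 kcal/mol, and the lower barrier is the 4-fluorophenyl member's. In a conductor-like polarizable continuum model of toluene the barrier is 6.4 kcal/mol for the 4-fluorophenyl member and 9.4 kcal/mol for the methyl member, a gap of 3.0 kcal/mol with the 4-fluorophenyl member as the lower. The change from the gas phase to the conductor-like model of toluene moves the 4-fluorophenyl member's barrier by +0.4 kcal/mol and the methyl member's by +1.0 kcal/mol; with its sign, as the methyl member's barrier less the 4-fluorophenyl member's, the gap reads +2.4 kcal/mol and then +3.0 kcal/mol: a move of 0.6 kcal/mol. For the 315 pairs counted in this class, which 253 reactions make up, 1.1 kcal/mol is the median size of a barrier's move and 0.2 kcal/mol that of a gap's; eight of ten gaps move by 0.4 kcal/mol or less; 144 of the pairs have a gap that is called in the gas phase: in the conductor-like model of toluene the order is kept in 127 of these, turned round in none and too close to call in 17; this pair is one of those counted. As for a further pair of this class, the estimate of the gap in the conductor-like model of toluene is the gap in the gas phase, to within 0.4 kcal/mol in eight cases of ten; a single barrier is another matter: its median move, 1.1 kcal/mol, is at least twice the gap's, 0.2 kcal/mol; how true the continuum model is lies outside these numbers. The gap of this pair moves by 0.6 kcal/mol, which lies beyond the 0.4 kcal/mol that covers eight cases of ten; the 4-fluorophenyl member has the lower barrier in the gas phase and in the conductor-like model of toluene alike: the order holds.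

How often such an estimate holds was counted on some computed cases of the class; for further cases it may hold less often.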